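A: Take the bonds in `C[C:6]#[N+:5][CH-:1]/[C:4](C1CCC1)=[N:8]/C>>C[c:6]1[n:5][cH:1][c:4](C2CCC2)[n:8]1C`: C6-N8 forms, and no bond is drawn as breaking.

B: What else has to change in the skeleton?

A: C4-N8 drops to a single bond, and C1-C4 gains double-bond character. C6-N5 is drawn triple on the left and stands in the ring on the right. The methyl groups stay on C6 and N8, and the cyclobutyl group stays on C4.

B: And the charges as drawn?

A: The reactant carries a formal plus on N5 and a formal minus on C1. The product carries no formal charges, and it has a five-membered ring.

B: What do we call the step?

A: As drawn, from left to right, this step is a ring closure of a C-imidoyl nitrile ylide to an imidazole.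

B: How high is the barrier to closing C6-N8? And how does that number move from one kind of energy to the next?

A: Let us fix the convention: the level is ωB97M-V/def2-TZVP//B3LYP-D3(BJ)/def2-SVP in the gas phase and the energies are given in electronic energy, unless something else is named; a barrier is counted from the reactant at its lowest located minimum. For this saddle point the calculation gives a 0.9 kcal/mol barrier in electronic energy above the reactant at its lowest located minimum at ωB97M-V/def2-TZVP//B3LYP-D3(BJ)/def2-SVP in the gas phase.

B: What happens with zero-point energy counted in?

A: The step then has a 0.7 kcal/mol barrier in electronic energy with zero-point energy above the reactant at its lowest located minimum at ωB97M-V/def2-TZVP//B3LYP-D3(BJ)/def2-SVP in the gas phase.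

B: Enthalpy?

A: Here we have a 0.2 kcal/mol barrier in enthalpy above the reactant at its lowest located minimum at ωB97M-V/def2-TZVP//B3LYP-D3(BJ)/def2-SVP in the gas phase.

B: And free energy, with every mode harmonic?

A: The saddle point stands at a 1.6 kcal/mol barrier in free energy (harmonic, 1 atm) above the reactant at its lowest located minimum at ωB97M-V/def2-TZVP//B3LYP-D3(BJ)/def2-SVP in the gas phase.

B: What does the treatment of low modes after Grimme do to the vibrations?

A: It places each vibration's entropy between that of a harmonic oscillator and that of a free rotor, the softer the vibration the closer to the rotor, while zero-point energy and enthalpy stay harmonic.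

B: Where does the saddle point stand with that treatment?

A: The calculation has a 1.3 kcal/mol barrier in free energy (low modes after Grimme, 1 atm) above the reactant at its lowest located minimum at ωB97M-V/def2-TZVP//B3LYP-D3(BJ)/def2-SVP in the gas phase.

B: What about the other standard state?

A: With harmonic modes, the step shows a 1.6 kcal/mol barrier in free energy (harmonic, 1 M) above the reactant at its lowest located minimum at ωB97M-V/def2-TZVP//B3LYP-D3(BJ)/def2-SVP in the gas phase. With the low modes after Grimme, it shows a 1.3 kcal/mol barrier in free energy (low modes after Grimme, 1 M) above the reactant at its lowest located minimum at ωB97M-V/def2-TZVP//B3LYP-D3(BJ)/def2-SVP in the gas phase.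

B: And where does the step lead, once the ring is closed?

A: The path ends with a reaction energy of -69.5 kcal/mol in electronic energy between the minima at the two ends of the path at ωB97M-V/def2-TZVP//B3LYP-D3(BJ)/def2-SVP in the gas phase. It also has a reaction energy of -63.3 kcal/mol in electronic energy between the minima at the two ends of the path at B3LYP-D3(BJ)/def2-SVP in the gas phase.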